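`CC(C)[C:3](COC/[CH:9]=[CH:2]/[CH:8]=[CH2:5])=[CH2:1]`

A: C3 carries the isopropyl group and a methylene of the tether, and it is double-bonded to C1, a bare methylene end. C9 stands at one end of a chain of four carbons, C9, C2, C8 and C5, with two double bonds, and it carries the other tether methylene. C5 is again a bare methylene end. An ether oxygen sits in the middle of the tether.

B: And the step as drawn?

A: `CC(C)[C:3](COC/[CH:9]=[CH:2]/[CH:8]=[CH2:5])=[CH2:1]>>CC(C)[C@:3]12COC[C@H:9]1[CH:2]=[CH:8][CH2:5][CH2:1]2`

A: As drawn, from left to right, this step is an intramolecular Diels-Alder reaction.

B: Which bonds change?

A: C5-C1 and C9-C3 form, two new bonds. C8-C2 rises to a double bond. Each of C5-C8, C2-C9 and C1-C3 drops to a single bond. The product as drawn has a six-membered ring fused to a five-membered ring that holds the oxygen.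

B: What would one expect from the structures alone?

A: The forecaster reasoned that neither reacting unit carries an activating group. It reasoned that the quaternary centre forming at C3 would raise the barrier further.

B: And the two new bonds?

A: The forecaster expected C5-C1 to change before C9-C3 because the isopropyl group on C3 should hold that bond back. The forecaster judged that the bonds would change in one stage through a central transition state.

B: Then let us turn to the calculation.

A: What follows is electronic energy at B3LYP-D3(BJ)/def2-SVP in the gas phase, with each barrier counted from the minimum at the reactant end of the path, wherever nothing else is named. By bond order is meant the Wiberg bond order in the IAO basis.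

B: Look at C5-C1 and C9-C3. Where do they stand?

A: At 1% of the stretch of the path in which the bonds change, the electronic energy at B3LYP-D3(BJ)/def2-SVP in the gas phase is 9.3 kcal/mol above the minimum at the reactant end of the path, with C5-C1 at 2.72 Å (bond order 0.06), C9-C3 at 2.69 Å (0.05).

B: Where does the transition state lie?

A: 45% of the stretch of the path in which the bonds change lies before the transition state. The blind forecast that the transition state would be central does not hold: judged by how far the bond changes have come at the transition state, 35% on average (under 40% early, over 60% late), the transition state is early; the per cent of the stretch says where it lies on the way, which is another measure. The ring fusion at the saddle point is cis.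

B: How high is the barrier?

A: The calculation has a 24.5 kcal/mol barrier above the minimum at the reactant end of the path, in electronic energy at ωB97M-V/def2-TZVP//B3LYP-D3(BJ)/def2-SVP in the gas phase. The path's own energies give a 19.4 kcal/mol barrier above the minimum at the reactant end of the path, in electronic energy at B3LYP-D3(BJ)/def2-SVP in the gas phase. The blind forecast of 26.0 kcal/mol for the barrier in electronic energy above the minimum at the reactant end of the path at B3LYP-D3(BJ)/def2-SVP in the gas phase came out 6.6 kcal/mol too high.

B: In how many stages do the bonds change?

A: The blind forecast that the path would run in one stage holds: along the path the bonds change in one stage.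

B: Do C5-C1 and C9-C3 change together or one after the other?

A: C5-C1 has made half of its change by 50% of the stretch of the path in which the bonds change. C9-C3 has made half of its change by 57% of that stretch. The blind forecast that C5-C1 would change before C9-C3 along the path has the numbers leaning in its favour: they put C5-C1 ahead, though not by enough on every measure for a firm call.

B: And C5-C1 and C9-C3 further along the path?

A: At 74% of the stretch of the path in which the bonds change, the electronic energy at B3LYP-D3(BJ)/def2-SVP in the gas phase is 2.0 kcal/mol above the minimum at the reactant end of the path, with C5-C1 at 1.79 Å (bond order 0.87), C9-C3 at 2.06 Å (0.70). From the point at 74% of that stretch the energy has 37.5 kcal/mol yet to fall to the minimum at the product end of the path. The calculation gives a reaction energy of -35.5 kcal/mol between the minima at the two ends of the path, in electronic energy at B3LYP-D3(BJ)/def2-SVP in the gas phase.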